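`C[C:8](C)(C)[N:1](O)[C:6](N)=[O:7]`

C8-O7 to be made, C8-N1 to be broken: what barrier stands between the two sides of `C[C:8](C)(C)[N:1](O)[C:6](N)=[O:7]>>C[C:8](C)(C)[O:7]/[C:6](N)=[N:1]/O`, and what margin does this step teach for a further step of its class?

The steps of one class all share one pattern of changing bonds between the same elements; in this step a carbon-oxygen bond forms, a carbon-nitrogen bond breaks, a carbon-nitrogen single bond becomes a double bond and a carbon-oxygen double bond becomes a single bond; the members are steps that start from one molecule, taken from two public data sets and computed anew. In the steps of one class the same bonds change and the same ones share an atom; the members have at most 10 non-hydrogen atoms.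

The reactant is a urea. One of its nitrogens, N1, carries three groups: the carbonyl carbon C6, a hydroxyl group, and a tert-butyl group attached through its central carbon C8. C6 bears N1, an amino group and O7, the carbonyl oxygen, which is joined to it by a double bond. C8 bears three methyl groups besides N1. The reacting atoms make up a chain, C8, N1, C6, O7, with C8 and O7 at its two ends. The new bond C8-O7 joins those ends. C8-N1 breaks. N1-C6 rises to a double bond. C6-O7 drops to a single bond. At the saddle point C8, N1, C6 and O7 form a ring of four atoms. The product is new in its tert-butoxy group: O7 now bears C8 and C6, and N1 now bears the hydroxyl group and C6 alone.

Both barriers count from the minimum at the reactant end of the path, at B3LYP-D3(BJ)/def2-SVP, with geometries and harmonic frequencies of that level, as an ideal gas at 298.15 K and 1 atm; in this class one molecule passes through the saddle point. Three terms lead from the electronic barrier to the free energy of activation: zero-point energy, thermal enthalpy, and minus the temperature times the entropy, each as a change. This step has an electronic barrier of 66.1 kcal/mol; in free energy it stands at 62.6 kcal/mol: a correction of -3.5 kcal/mol. By itself the entropy term is -1.0 kcal/mol: on one molecule's way to the saddle point, translation and nearly all rotation stay as they were. The class is counted over 111 steps: their median correction is -2.3 kcal/mol, and four in five of them fall between -3.1 kcal/mol and -1.1 kcal/mol; the step told here lies under that range. With only the electronic barrier of a further step in hand: take off 2.3 kcal/mol, keep 1.2 kcal/mol as margin; at least four of five counted steps lay inside. 66.1 kcal/mol less 2.3 kcal/mol leaves 63.8 kcal/mol; computed: 62.6 kcal/mol; the gap, 1.2 kcal/mol, lies inside the margin; the margin is the longer of that range's two sides from the median, so a step beyond the end nearer the median can still lie inside it.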